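The step as drawn is `C[C:8]#[N+:1][N-:3]/[C:9](C)=[N:4]/c1cccc(Cl)c1>>C[c:8]1[n:1][n:3][c:9](C)[n:4]1-c1cccc(Cl)c1`. The step drawn here, read from left to right, is a ring closure of an N-imidoyl nitrile imine to a 4H-1,2,4-triazole. In the reactant a methyl group sits on C8, the carbon end of the nitrile imine unit, and a triple bond joins C8 to N1, which carries the formal positive charge. N1 is bonded to N3, which carries the formal negative charge. The substituent on N3 is the imidoyl carbon C9. C9 bears a second methyl group and a double bond to N4, and N4 bears a phenyl ring with a chlorine at its meta position. The five atoms C8, N1, N3, C9 and N4 form an open chain, with C8 at one end and N4 at the other. The one new bond is C8-N4, which closes the chain. N3-C9 rises to a double bond, C9-N4 drops to a single bond, and C8-N1 is drawn triple in the reactant and double in the product. The reactant has one ring, the chlorophenyl ring; the product has two. The product `C[c:8]1[n:1][n:3][c:9](C)[n:4]1-c1cccc(Cl)c1` holds a new neutral five-membered ring, and N4 now bears three single bonds: to C8, to C9 and to the aryl carbon. Measured from the reactant at its lowest located minimum, the two barriers share one level, B3LYP-D3(BJ)/def2-SVP, which also gave geometries and harmonic frequencies; the gas counts as ideal, 1 atm, 298.15 K; in this class one molecule passes through the saddle point. Zero-point energy, thermal enthalpy and entropy all change on the way up; the first two changes, and minus the temperature times the third, make the electronic barrier a free energy of activation. For this step the calculation gives 5.3 kcal/mol in electronic energy and 5.9 kcal/mol in free energy: its correction is +0.6 kcal/mol. The entropy term alone comes to +1.6 kcal/mol: a single molecule keeps its translation and nearly all its rotation on the way to the saddle point. Among 33 steps of this class the correction runs from +0.4 kcal/mol to +1.2 kcal/mol in four cases of five, with +0.7 kcal/mol as its median; the step told here lies inside that range. An estimate for a further step of the class: its electronic barrier and 0.7 kcal/mol on top, give or take 0.5 kcal/mol; at least four counted steps in five bear that out. Checked on this step itself: 6.0 kcal/mol from the rule, 5.9 kcal/mol from the calculation, a distance of 0.1 kcal/mol, inside the margin.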